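`c1ccc(/[CH:5]=[CH:4]\[CH2:6][O:7][C:1]#[N:8])cc1>>c1ccc([C@H:5]([N:8]=[C:1]=[O:7])[CH:4]=[CH2:6])cc1`

`C1CCC(/[CH:5]=[CH:4]\[CH2:6][O:7][C:1]#[N:8])C1>>C1CCC([C@@H:5]([N:8]=[C:1]=[O:7])[CH:4]=[CH2:6])C1`

As drawn, from left to right, either reaction is a [3,3]-sigmatropic rearrangement of an allylic cyanate or thiocyanate to an isocyanate or isothiocyanate.

The single change between the two structures is the group on C5: a phenyl ring in the phenyl member, a cyclopentyl ring in the cyclopentyl member. The phenyl ring has six carbons, the cyclopentyl ring five saturated carbons, and in each member one ring carbon is bonded directly to C5. Each reactant is an allylic cyanate: the cyano group, made of C1 and N8, is bonded through C1 to O7, O7 is bonded to the methylene carbon C6, and C6 is bonded to C4 of the alkene C4-C5. C6 and the changed group stand cis across that double bond. In both members N8-C5 forms and O7-C6 breaks. In the same step C4-C5 drops to a single bond, C6-C4 rises to a double bond, C1-O7 rises to a double bond, and N8-C1 drops from a triple to a double bond. The ring of the transition state holds six atoms: N8, C1, O7, C6, C4 and C5. The changed group sits on C5, the ring atom that gains the new bond to N8. Each product is an allylic isocyanate: C5 carries a hydrogen, the changed group, the nitrogen N8 of the isocyanate group and a vinyl group made of C4 and C6.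

A gap is called only where it is larger than 1.0 kcal/mol; the level B3LYP-D3(BJ)/def2-SVP and the gas phase apply to every barrier here; a barrier means, for both members, the height above the reactant at its lowest located minimum; one set of geometries, from B3LYP-D3(BJ)/def2-SVP, serves both kinds of energy, and the harmonic frequencies come from there too; 298.15 K and 1 atm, ideal gas, are the conditions of the free energies.

In electronic energy, the phenyl member has a barrier of 14.5 kcal/mol and the cyclopentyl member one of 15.0 kcal/mol; at 0.5 kcal/mol apart the two are too close to call.

The barriers in free energy are 13.9 kcal/mol for the phenyl member and 15.3 kcal/mol for the cyclopentyl member: the phenyl member has the lower barrier, by 1.4 kcal/mol.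

From electronic energy to free energy the phenyl member's barrier moves by -0.6 kcal/mol and the cyclopentyl member's by +0.3 kcal/mol; the gap between the two, counted as the cyclopentyl member's barrier less the phenyl member's, changes from +0.5 kcal/mol to +1.4 kcal/mol, by 0.9 kcal/mol.

Over 212 counted pairs, made of 155 reactions of this class, the median size of a barrier's move is 0.6 kcal/mol, that of a gap's move 0.4 kcal/mol; 1.1 kcal/mol or less is the move of eight gaps in ten; taken over the 144 pairs whose gap is called in electronic energy: the same order in free energy in 127, the other order in none, too close to call in 17; the class's count takes in this pair too.

Should a further pair of this class come up, what the gap is in electronic energy serves as the estimate in free energy, and eight of ten stay within 1.1 kcal/mol of that; the barriers themselves move somewhat further: 0.6 kcal/mol in the median against 0.4 kcal/mol, less than twice as far; none of these numbers says how accurate the harmonic treatment is.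

The gap of this pair moves by 0.9 kcal/mol, which lies within the 1.1 kcal/mol that covers eight cases of ten; the order of the two is too close to call in electronic energy and called in free energy, with the phenyl member the lower.

How often such an estimate holds was counted on some computed cases of the class; for further cases it may hold less often.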